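`O=[C:5]=[CH:6]Cl.FC[CH:1]=[O:9]>>O=[C:5]1[C@@H:6](Cl)[C@@H:1](CF)[O:9]1`

`O=[C:5]=[CH:6]F.FC[CH:1]=[O:9]>>O=[C:5]1[C@H:6](F)[C@H:1](CF)[O:9]1`

Read from left to right, both reactions drawn here are of one class: each is a [2+2] cycloaddition of a ketene with a carbonyl compound to a beta-lactone.

Both reactions share one aldehyde, fluoroacetaldehyde, whose carbonyl group joins C1 to O9 and whose C1 carries a fluoromethyl group. The partner in each is a ketene: its central carbon C5 is double-bonded to its own oxygen and to C6, and C6 carries one hydrogen and one halogen. In the chloro member and the fluoro member alike, two bonds form, C6-C1 and C5-O9. No bond breaks outright: C6-C5 drops to a single bond, and C1-O9 drops to a single bond. The one group that is changed stands on C6: chlorine in the chloro member, fluorine in the fluoro member. That atom gains a bond, C6-C1. Each product is a beta-lactone, a four-membered ring of three carbon atoms and one oxygen atom. In this ring, O9 links C1 to C5, C5 keeps its own oxygen as a carbonyl group, C6 bears the halogen, and C1 bears the fluoromethyl group.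

No lower barrier is named where the two lie within 1.0 kcal/mol; for either member a barrier is the height above the separated molecules; both media use one set of geometries, optimised in the gas phase; the kind of energy and the level stay the same throughout: electronic energy, at B3LYP-D3(BJ)/def2-SVP. In the gas phase the calculation gives 13.9 kcal/mol for the chloro member and 8.7 kcal/mol for the fluoro member, a gap of 5.2 kcal/mol with the fluoro member as the lower. In a conductor-like polarizable continuum model of acetonitrile one finds a barrier of 14.8 kcal/mol for the chloro member and of 9.9 kcal/mol for the fluoro member; between the two lies a gap of 4.9 kcal/mol, the fluoro member being the lower. From the gas phase to the conductor-like model of acetonitrile the chloro member's barrier moves by +0.9 kcal/mol and the fluoro member's by +1.2 kcal/mol; the fluoro member's barrier less the chloro member's makes a gap of -5.2 kcal/mol before the change and of -4.9 kcal/mol after, a move of 0.3 kcal/mol. With 455 pairs of 355 reactions of this class counted, the median size of a barrier's move is 0.9 kcal/mol, that of a gap's move 0.7 kcal/mol; 1.5 kcal/mol or less is the move of eight gaps in ten; of the 332 pairs whose gap is called in the gas phase, the order in the conductor-like model of acetonitrile is the same in 306, the reverse in 5 and too close to call in 21; this pair is among those counted. With a further pair of the class in view, the gap in the gas phase stands for the gap in the conductor-like model of acetonitrile, give or take 1.5 kcal/mol in eight cases of ten; against a gap's 0.7 kcal/mol, a barrier's own median move is 0.9 kcal/mol: more, but not twice as much; these numbers are on the change of medium alone, not on how true the continuum model is. This pair's gap moves by 0.3 kcal/mol, within the allowance of 1.5 kcal/mol; the fluoro member has the lower barrier in the gas phase and in the conductor-like model of acetonitrile alike: the order holds.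

How often such an estimate holds was counted on some computed cases of the class; for further cases it may hold less often.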